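I have two calculations on this step: how far apart are the two barriers, and what do I allow for on a next step of its kind?

Start with the groups on the reacting atoms in the reaction as drawn: `COC(=O)[N-:2][N+:7](C)=[CH2:8].CO[CH:1]=[CH2:9]>>COC(=O)[N:2]1[N:7](C)[CH2:8][CH2:9][C@H:1]1OC`. The step drawn here, read from left to right, is a 1,3-dipolar cycloaddition of an azomethine imine to an alkene.

Take the azomethine imine, `COC(=O)[N-:2][N+:7](C)=[CH2:8]`, from one end of its chain of three reacting atoms to the other. N2 carries the formal negative charge and bears a methoxycarbonyl group, so the carbonyl carbon of an ester group stands right next to it. N7 carries the formal positive charge and bears a methyl group; it has a single bond to N2 and a double bond to C8. C8 is a methylene end with two hydrogens.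

Now the alkene, `CO[CH:1]=[CH2:9]`, which is methyl vinyl ether. Its double bond joins C1 and C9. C1 bears one hydrogen and a methoxy group, whose oxygen is bonded directly to that carbon. C9 is the methylene end of the alkene.

Next, the bonds. Two bonds form between the partners: C8-C9 forms between the two methylene ends, and N2-C1 forms between the nitrogen with the ester group and the carbon with the methoxy group. C8-N7 drops to a single bond, and C9-C1 drops to a single bond.

The product, `COC(=O)[N:2]1[N:7](C)[CH2:8][CH2:9][C@H:1]1OC`, holds a new five-membered ring of two adjacent nitrogens and three carbons, with no formal charges. N2 still bears the ester group, N7 the methyl group, and C1, now a stereocentre, the methoxy group.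

Geometries from B3LYP-D3(BJ)/def2-SVP; on them electronic energies in the gas phase, barriers from the complex of the two partners. Counted from the separated molecules this step's barrier at B3LYP-D3(BJ)/def2-SVP is negative, -0.6 kcal/mol: the two first bind to a complex 3.6 kcal/mol below them, and the saddle point still lies below where they started; so the barriers here count from that complex. One caution: in a basis of this size each partner borrows the other's basis functions once the two are close, which lowers the complex and the transition state by a few kcal/mol against the separated molecules (basis-set superposition). Between B3LYP-D3(BJ)/def2-SVP and ωB97M-V/def2-TZVP this step's barrier moves by +3.5 kcal/mol: from 3.0 kcal/mol to 6.5 kcal/mol. Its class, 133 steps computed alike, has a median of +3.7 kcal/mol for that change, with eight of ten from +2.5 kcal/mol to +4.4 kcal/mol: this step lies inside that span. Add the class's median to a barrier at B3LYP-D3(BJ)/def2-SVP: in eight of ten or more of these steps the sum lay within 1.2 kcal/mol of the barrier at ωB97M-V/def2-TZVP; on a next step of the class allow for as much. For this step the sum is 6.7 kcal/mol and the barrier at ωB97M-V/def2-TZVP 6.5 kcal/mol: 0.2 kcal/mol apart, within the allowance; without the median added the miss is 3.5 kcal/mol; this step is itself among the 133 steps counted.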